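Take nothing on trust, and begin with what the drawing alone can show. At the reactant end of the path stand two separate molecules, and the reaction as drawn is `C/[N+:7]([O-:8])=[CH:1]/c1cccc(Cl)c1.CS[C:6]#[CH:5]>>CS[C:6]1=[CH:5][O:8][N:7](C)[C@H:1]1c1cccc(Cl)c1`. As drawn, from left to right, this step is a 1,3-dipolar cycloaddition of a nitrone to an alkyne.

Read the left side atom by atom. In the nitrone, N7 carries a methyl group and a formal positive charge, O8 carries a formal negative charge, and a double bond joins N7 to C1. C1 bears one hydrogen and a benzene ring with a chlorine atom on it. In the alkyne, a triple bond joins C6 to C5; C6 bears a methylthio group and C5 bears a hydrogen.

Now read the right side. Two bonds form, C1-C6 and O8-C5. The product holds a ring of five atoms: C6, C5, O8, N7 and C1. C1-N7 drops to a single bond. C6-C5, drawn triple on the left, is drawn double on the right. The formal charges on N7 and O8 are gone. The methyl group on N7, the methylthio group on C6 and the benzene ring on C1 all remain where they were.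

A drawing holds no energy, so the calculation has to speak from here on. What follows is electronic energy at B3LYP-D3(BJ)/def2-SVP in the gas phase, with each barrier counted from the complex of the two partners, wherever nothing else is named. By bond order is meant the Wiberg bond order in the IAO basis, by charge the IAO charge. The path has a single stage.

Turn to the two pairs of atoms that must bond, C1 with C6 and O8 with C5. How far apart do they stand, and at what energy? 24% of the way along the stretch of the path in which the bonds change, the electronic energy at B3LYP-D3(BJ)/def2-SVP in the gas phase lies 12.7 kcal/mol above the complex of the two partners; C1-C6 measures 2.49 Å (bond order 0.13), O8-C5 measures 2.17 Å (0.20).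

Where, then, does the transition state lie? 42% of the stretch of the path in which the bonds change lies before the transition state. How high does that saddle point stand? The climb comes out as a 15.6 kcal/mol barrier at B3LYP-D3(BJ)/def2-SVP in the gas phase, in electronic energy, above the complex of the two partners. Beside it stands an 18.1 kcal/mol barrier at ωB97M-V/def2-TZVP//B3LYP-D3(BJ)/def2-SVP in the gas phase, in electronic energy, above the complex of the two partners. And how far have the two forming bonds come at that saddle point? Early or late is judged here by the bond orders: on average the two forming bonds have come 33% of their way at the transition state (early under 40%, late over 60%), which makes it early; the place on the way, in per cent of the stretch, is a second measure.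

Beyond the saddle point, look again at C1-C6 and O8-C5. What do those two bonds measure now? 77% of the way along the stretch of the path in which the bonds change, the electronic energy at B3LYP-D3(BJ)/def2-SVP in the gas phase lies 3.3 kcal/mol below the complex of the two partners; C1-C6 measures 1.90 Å (bond order 0.72), O8-C5 measures 1.61 Å (0.83). Finished here? At 77% of that stretch the path is not yet at its end: the energy there lies 32.6 kcal/mol above the minimum at the product end of the path. The calculation gives a reaction energy of -35.9 kcal/mol at B3LYP-D3(BJ)/def2-SVP in the gas phase, in electronic energy, between the minima at the two ends of the path.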